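`C=C1O[CH2:3][N+:8]1(C)[O-:4]`

Student: How high is the barrier when C3 moves from N8 to O4 in this small ring, and what does the saddle point look like?

Let us begin with what the forecaster could see. It had the drawn structures, the list of bonds that change, and the question. It had no number of the calculation. The reactant `C=C1O[CH2:3][N+:8]1(C)[O-:4]` is a four-membered ring. In it N8 carries a methyl group, a formal positive charge and the oxide O4 with a formal negative charge. C3 is a methylene carbon that sits between N8 and the ring oxygen. The product `C=C1O[CH2:3][O:4][N:8]1C` is a five-membered ring in which O4 stands between C3 and N8. So C3-O4 forms and C3-N8 breaks, and both formal charges are gone.

From there the forecaster reasoned toward a barrier. It thought that a shift of carbon from nitrogen to a neighbouring oxygen should be costly in itself, because the migrating carbon would bridge the two atoms in a tight arrangement with poor overlap. The forecaster argued that the opening of the small ring should take something off that cost. It reasoned that the ring oxygen next to C3 could support positive character on C3 as the bond to nitrogen loosens, and that this should take off something further. For the geometry the forecaster pictured a bridged arrangement that would be close to symmetric. The breaking bond was expected to be stretched, and the forming bond was expected to be slightly the shorter of the two. The forecaster reasoned that the energy released by the step should keep the saddle point from lying late, and it concluded that the saddle point would be central.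

Now to the computed geometry. In the reactant minimum the optimised structure has a C3-N8 distance of 1.56 Å at the reactant end of the path. At the saddle point this bond shows a C3-N8 distance of 1.74 Å at the transition state. For this breaking bond, the forecast of 1.98 Å for C3-N8 came out 0.24 Å too long. The new contact comes out as a C3-O4 distance of 1.98 Å. The forecast of 1.92 Å for C3-O4 came out 0.06 Å too short, which counts as a hit.

How far have the bonds come at that point? A word on the quantities: charges are IAO charges and bond orders are Wiberg bond orders in the IAO basis, at B3LYP-D3(BJ)/def2-SVP. By that count C3-N8 has covered 35% of the way to its product bond order at the transition state, and C3-O4 has covered 23% of the way to its product bond order. As to where the saddle point lies, the blind forecast that the transition state would be central does not hold: the saddle point is early.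

That leaves the height. Concerning the energies, barriers are counted from the minimum at the reactant end of the path; unless something else is named they are given in electronic energy, in the gas phase, at M06-2X/def2-TZVP//B3LYP-D3(BJ)/def2-SVP. The climb from the four-membered ring is a barrier in electronic energy above the minimum at the reactant end of the path at M06-2X/def2-TZVP//B3LYP-D3(BJ)/def2-SVP in the gas phase that comes to 48.4 kcal/mol. On this item, the blind forecast of 26.0 kcal/mol for the barrier in electronic energy above the minimum at the reactant end of the path at M06-2X/def2-TZVP//B3LYP-D3(BJ)/def2-SVP in the gas phase came out 22.4 kcal/mol too low.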